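The problem as it is set: take the step `C/[C:3](=[NH+]/[C-:2](C)O)[CH2:5][CH2:4]O>>C[C:3](N[C:2](C)(O)[CH2:4]O)=[CH2:5]`. How high is the barrier, and where does the saddle point stand between the two sides? The convention for the answer is this: barriers are counted from the reactant as the data set optimised it on its own; unless something else is named they are given in electronic energy, in the gas phase, at B3LYP-D3/TZVP. The energies are the RGD1 data set's own, at B3LYP-D3/TZVP; the set assigned the saddle point to this reaction with a trained classifier and reports no path followed from it at a DFT level; bond orders and charges are ours, at B3LYP-D3(BJ)/def2-SVP on the data set's geometries.

I begin with the drawings. In the reactant, C3 is doubly bonded to a protonated nitrogen, and that nitrogen is bonded to C2. C2 carries a formal negative charge, a methyl group and a hydroxyl group. C3 also bears C5, C5 bears C4, and C4 bears a hydroxyl group. In the product no formal charges are left. I read off the changes. C2-C4 forms. C4-C5 breaks. C3-C5 rises to a double bond, and the bond from C3 to the nitrogen drops to a single bond. So the hydroxymethyl carbon sits on C5 in one picture and on C2 in the other. I count the reacting atoms: C4, C5, C3, the nitrogen, C2. That is a ring of five atoms at the transition state.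

Now, how high should the barrier be? The forecaster reasoned that a charge-separated reactant giving a neutral product should release much energy, and that this pull should bring the barrier down. It reasoned that a migrating carbon with no lone pair to help would be only partly bonded at both ends, which should cost something. The forecaster thought the hydroxyl group on C2 would steady the carbanion and so add a little to the barrier. For the geometry, the forecaster pictured C4 between two long partial bonds, and it expected the new bond to be the longer of the two.

I take the energy balance of the two sides as my opening question. The calculation gives a reaction energy of -40.7 kcal/mol in electronic energy at B3LYP-D3/TZVP in the gas phase (between the molecules of the two sides, each as the data set optimised it on its own). Next the climb itself, for which the calculation gives a barrier in electronic energy at B3LYP-D3/TZVP in the gas phase (above the reactant as the data set optimised it on its own) that comes to 36.9 kcal/mol. On the barrier: the blind forecast of 21.0 kcal/mol for the barrier in electronic energy at B3LYP-D3/TZVP in the gas phase (above the reactant as the data set optimised it on its own) was 15.9 kcal/mol too low. The way back is then fixed as well, and the calculation gives a reverse barrier of 77.6 kcal/mol in electronic energy at B3LYP-D3/TZVP in the gas phase (above the product as the data set optimised it on its own).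

Now the geometry at the saddle point. The calculation places C4 at 2.46 Å for C2-C4 and 2.14 Å for C4-C5 at the transition state. On C2-C4: the forecast of 2.25 Å for C2-C4 was 0.21 Å too short. On C4-C5: the forecast of 2.10 Å for C4-C5 was 0.04 Å too short, which counts as a hit.

How far have the bonds changed? I need a definition here: charges are IAO charges and bond orders are Wiberg bond orders in the IAO basis, at B3LYP-D3(BJ)/def2-SVP on the data set's geometries. The calculation gives a C2-C4 bond order of 0.32 at the transition state and a C4-C5 bond order of 0.49. In shares of the change: C2-C4 has made 33% of its change in bond order, and C4-C5 has made 50% of its change in bond order. The third bond shows a C3-C5 bond order of 1.41. For the pair as a whole, on average the two forming and breaking bonds stand at 41% of their change in bond order. On the position, the saddle point is central.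

The answer: a barrier of 36.9 kcal/mol in electronic energy at B3LYP-D3/TZVP in the gas phase (above the reactant as the data set optimised it on its own); a central transition state.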